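`C=CC[N+:4](=[CH2:3])[O-:8].COC(=O)O[CH:2]=[CH2:5]>>C=CC[N:4]1[CH2:3][CH2:5][C@H:2](OC(=O)OC)[O:8]1`

`C=CC[N+:4](=[CH2:3])[O-:8].C1CC1[CH:2]=[CH2:5]>>C=CC[N:4]1[CH2:3][CH2:5][C@@H:2](C2CC2)[O:8]1`

Read from left to right, both reactions drawn here are of one class: each is a 1,3-dipolar cycloaddition of a nitrone to an alkene.

In both reactions the same nitrone takes part: C3 is a methylene carbon doubly bonded to N4, N4 carries a formal positive charge, the oxygen O8 on N4 carries a formal negative charge, and an allyl group stands on N4. Its partner in both is a monosubstituted alkene, with a terminal methylene carbon C5 doubly bonded to C2. Two bonds form, C3-C5 and O8-C2. As drawn, no bond breaks; C3-N4 drops to a single bond, and C5-C2 drops to a single bond. The one group that is changed stands directly on C2, an atom that receives a new bond. In the methoxycarbonyloxy member the alkene is vinyl methyl carbonate: C2 is bonded to an oxygen of the carbonate, whose carbonyl carbon bears a methoxy group. In the cyclopropyl member the alkene is vinylcyclopropane: C2 is bonded to a carbon of a three-membered carbocycle. Each product is an isoxazolidine, a saturated five-membered ring of O8, N4, C3, C5 and C2, uncharged as drawn. The allyl group stays on N4 with its double bond intact, and C2, next to O8 in the ring, carries the methoxycarbonyloxy or the cyclopropyl group.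

The barriers are given at B3LYP-D3(BJ)/def2-SVP, in the gas phase, all of them; two barriers that lie 1.0 kcal/mol or less apart count as too close to call; one set of geometries, from B3LYP-D3(BJ)/def2-SVP, serves both kinds of energy, and the harmonic frequencies come from there too; either member's barrier starts from the separated molecules; 298.15 K and 1 atm, ideal gas, are the conditions of the free energies; two freely moving molecules have become one body at the saddle point, which trades translation and rotation for vibration, and the free energy counts this trade where the electronic energy does not. Each member's transition state is the endo one; the exo paths are not compared here.

For the methoxycarbonyloxy member the barrier in electronic energy is 7.5 kcal/mol, for the cyclopropyl member it is 7.4 kcal/mol; with 0.1 kcal/mol between the two, the barriers are too close to call.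

The methoxycarbonyloxy member comes to a barrier of 22.5 kcal/mol in free energy, the cyclopropyl member to one of 21.4 kcal/mol: the cyclopropyl member has the lower barrier, by 1.1 kcal/mol.

Going from electronic energy to free energy, the barrier of the methoxycarbonyloxy member moves by +15.0 kcal/mol, that of the cyclopropyl member by +14.0 kcal/mol; the gap, the cyclopropyl member's barrier less the methoxycarbonyloxy member's, goes from -0.1 kcal/mol to -1.1 kcal/mol: a move of 1.0 kcal/mol.

For the 161 pairs counted in this class, which 208 reactions make up, 14.5 kcal/mol is the median size of a barrier's move and 0.5 kcal/mol that of a gap's; eight of ten gaps move by 0.8 kcal/mol or less; among the 97 pairs with a called gap in electronic energy the order is the same in free energy for 80, the other way round for none and too close to call for 17; this pair is among those counted.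

With a further pair of the class in view, the gap in electronic energy stands for the gap in free energy, give or take 0.8 kcal/mol in eight cases of ten; a barrier by itself moves by 14.5 kcal/mol in the median, at least twice as far as a gap (0.5 kcal/mol); none of these numbers says how accurate the harmonic treatment is.

With 1.0 kcal/mol, the move of this pair's gap lies beyond the allowance of 0.8 kcal/mol; in electronic energy the two are too close to call; in free energy the cyclopropyl member has the lower barrier.

How often such an estimate holds was counted on some computed cases of the class; for further cases it may hold less often.

B3LYP-D3(BJ)/def2-SVP puts the electronic barriers too low: on the same geometries ωB97M-V/def2-TZVP gives 14.8 kcal/mol for the methoxycarbonyloxy member and 12.8 kcal/mol for the cyclopropyl member. By those values the cyclopropyl member has the lower barrier.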